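The forecaster could see the structures, the bonds that change, the level and the medium. It could see no number of the calculation. I start from the same place, with the drawing: `N[C:8](CC[CH:3]=[CH2:6])([C:5](=O)O)[NH2:4]>>[H]/[N:4]=[C:8](\N)CC[CH:3]([C:5](=O)O)[CH3:6]`.

I read it. C8 carries two nitrogens, the carboxyl carbon C5 and a chain of two methylene carbons leading to the alkene of C3 and C6. In the product C5 is bonded to C3, and the former H4 is bonded to C6, which is now a methyl group. C8 keeps the chain and both nitrogens, and C8-N4 rises to a double bond. C3-C6 drops to a single bond. So two bonds form, C3-C5 and C6-H4. Two bonds break, N4-H4 and C5-C8. The reacting atoms make a ring of six: C5, C8, N4, H4, C6 and C3.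

Now the reasoning from that drawing. The forecaster reasoned that one shift would carry C5 to C3 and H4 to C6. The forecaster thought the C5-C8 bond was strong, and it reasoned that the new double bond would repay that only in part. It argued that a planar carboxyl carbon would swing between two carbons in a poor geometry. It judged the hydrogen transfer the easier part, but it thought that part was tied to the slow carbon migration. The forecaster concluded that the step should be costly. The forecaster pictured the new bonds forming as the old ones broke, and it concluded that the saddle point should be central. It expected C3-C5 to be long there, as a partial bond to a planar carbon. It expected H4 to stand between N4 and C6, with N4-H4 clearly stretched.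

Now the calculation, one thing at a time. The saddle point it locates has a single imaginary frequency of 603i cm-1.

I take the new carbon-carbon bond. The optimised path has a C3-C5 distance of 1.52 Å at the product end of the path and a C3-C5 distance of 1.82 Å at the transition state. The forecast of 2.20 Å for C3-C5 came out 0.38 Å too long.

Next the bond from nitrogen to hydrogen. The computed path has an N4-H4 distance of 1.02 Å at the reactant end of the path and an N4-H4 distance of 1.06 Å at the transition state. For this bond, the forecast of 1.30 Å for N4-H4 came out 0.24 Å too long.

The other two bonds come next. The saddle region has a C6-H4 distance of 1.85 Å, set against a C6-H4 distance of 1.10 Å at the product end of the path. I also note a C5-C8 distance of 1.55 Å at the reactant end of the path and a C5-C8 distance of 2.12 Å at the transition state.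

Energy now. Unless something else is named, an energy here is an electronic energy at B3LYP-D3(BJ)/def2-SVP in the gas phase, and a barrier is counted from the minimum at the reactant end of the path. For the whole step I write down a -26.4 kcal/mol reaction energy in electronic energy between the minima at the two ends of the path at B3LYP-D3(BJ)/def2-SVP in the gas phase.

Then the climb. One recalculation gives a 60.2 kcal/mol barrier in electronic energy above the minimum at the reactant end of the path at M06-2X/def2-TZVP//B3LYP-D3(BJ)/def2-SVP in the gas phase. Another gives a 61.1 kcal/mol barrier in electronic energy above the minimum at the reactant end of the path at ωB97M-V/def2-TZVP//B3LYP-D3(BJ)/def2-SVP in the gas phase. I keep for last a 50.6 kcal/mol barrier in electronic energy above the minimum at the reactant end of the path at B3LYP-D3(BJ)/def2-SVP in the gas phase. The blind forecast of 47.0 kcal/mol for the barrier in electronic energy above the minimum at the reactant end of the path at B3LYP-D3(BJ)/def2-SVP in the gas phase came out 3.6 kcal/mol too low.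

How far has each bond come? The charges are IAO charges and the bond orders are of Wiberg's kind, in the IAO basis. The two drawn order changes appear as C8-N4 with a bond order of 1.27 at the transition state and C3-C6 with a bond order of 1.38. At the nitrogen I compare -0.55 e on N4 at the reactant end of the path with -0.43 e on N4 at the transition state. At the terminal alkene carbon I compare -0.31 e on C6 at the reactant end of the path with -0.43 e on C6 at the transition state.

I go bond by bond. C3-C5 stands at 60% of its change in bond order, and C5-C8 stands at 65% of its change in bond order. C6-H4 stands at 12% of its change in bond order, and N4-H4 stands at 15% of its change in bond order. On average the four forming and breaking bonds stand at 38% of their change in bond order.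

Where does that leave the saddle point on the path? The blind forecast that the transition state would be central does not hold: the saddle point is early.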